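The forecaster could see the structures, the bonds that change, the level, the medium and the question asked; it could see no number of the calculation. The reaction as drawn is `c1c(cccn1)/C(=C\C[N:3](C)C)c1ccc(OC)cc1.C[CH2:6][Br:8]>>[N+:3](C)(C)(C/C=C(\c1cnccc1)c1ccc(cc1)OC)[CH2:6]C.[Br-:8]`. The step is a displacement of halide from an alkyl halide by a tertiary amine. In the substrate, N3 bears two methyl groups and a methylene carbon, and that methylene is joined to a carbon-carbon double bond whose other carbon holds a methoxyphenyl ring and a pyridine ring. In the bromoethane, C6 bears a methyl group and Br8. N3-C6 forms and C6-Br8 breaks, and the products are a quaternary ammonium cation and bromide.

From these structures the forecaster reasoned that two neutral molecules would have to meet in a strongly charge-separated transition state. It reasoned that nothing around the two molecules would stabilize those charges. The forecaster thought the nitrogen a good nucleophile and bromide a good leaving group. It also thought that the three substituents on nitrogen and the methyl group on C6 would hinder the approach. The forecaster judged the aryl and pyridyl part too remote to have more than a small electronic effect. It reasoned that joining two molecules into one would add a free-energy cost on top of the electronic barrier. For the geometry, the forecaster reasoned that ionic character would have to build up before the charges were well stabilized. It expected this to stretch C6-Br8 beyond its normal length. It expected N3-C6 to be fairly advanced toward its product length, and it thought the hindrance would keep that bond lengthened.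

The comparison rests on the reactants, the saddle point and the products. A neural network potential named OrbMol v2 supplied the structures and energies. Turning to the energy, the scale is gas-phase free energy (1 atm, 298 K, Grimme's treatment of low modes), from the separate molecules, if nothing else is said. The calculation arrives at a barrier of 33.0 kcal/mol. The blind guess of 32.0 kcal/mol for the barrier lay 1.0 kcal/mol too low. A single initial conformer stands behind the barrier.

Next comes the saddle point itself. Wiberg bond orders and charges were taken from GFN2-xTB. The substrate has given up charge at the transition state, and the bromoethane has taken up charge at the saddle point. Of the two changing bonds, the computation gives N3-C6 with a bond order of 0.31 at the saddle beside C6-Br8 with a bond order of 0.56. On the bromine side, the geometries set C6-Br8 at 1.96 Å at the reactant end of the path against C6-Br8 at 2.51 Å in the transition state. The forecast of 2.55 Å for C6-Br8 lay 0.04 Å too long. The nitrogen side pairs N3-C6 at 1.52 Å at the product end with N3-C6 at 2.06 Å at the transition state. The forecast of 2.05 Å for N3-C6 turned out 0.01 Å too short. The potential was built to copy ωB97M-V in def2-TZVPD.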